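`CC1(C)[C@@H](C=O)[C@@H:5]2[C:1](=O)[O:9][C@H:8]1[CH:3]=[CH:6]2`

A: Start with what sits on the reacting atoms. C5 carries C1, the lactone carbonyl carbon, and a neighbouring carbon bears the aldehyde group. C8 carries O9, the ring oxygen of the lactone, and stands next to the carbon with two methyl groups. The double bond C3-C6 bridges C8 and C5.

B: Write the step out.

A: As drawn, it runs `CC1(C)[C@@H](C=O)[C@@H:5]2[C:1](=O)[O:9][C@H:8]1[CH:3]=[CH:6]2>>O=[C:1]=[O:9].CC1(C)[C@@H](C=O)[CH:5]=[CH:6][CH:3]=[CH:8]1`. The step drawn here, read from left to right, is a retro-Diels-Alder loss of carbon dioxide from the bicyclic adduct of a 2-pyrone and an alkene.

B: Which bonds change?

A: Two bonds break, C5-C1 and C8-O9. C3-C6 drops to a single bond. C5-C6 and C3-C8 each rise to a double bond, and O9-C1 rises to a double bond as well.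

B: What did the blind forecast make of the two breaking bonds?

A: The forecaster reasoned that partial heterolysis of C8-O9 would be well stabilised. It expected O9 to become part of a carboxylate-like fragment and C8 to become allylic. It expected less stabilised character at C5 as C5-C1 stretched. The forecaster concluded that C8-O9 would lengthen ahead of C5-C1.

B: On one path, or through an intermediate?

A: The forecaster expected a single stage with one transition state and no intermediate.

B: And the transition state?

A: The forecaster pictured both bonds stretched with the diene not yet planar and the carboxyl unit still bent. The forecaster judged that transition state to be central. The forecaster assumed that the methyl and aldehyde groups would act only as spectators to the barrier.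

B: Now the calculation. What are its terms?

A: For all that comes, unless the sentence names something else, read every energy as electronic energy at B3LYP-D3(BJ)/def2-SVP in the gas phase and every barrier as measured from the minimum at the reactant end of the path. And by bond order is meant the Wiberg bond order in the IAO basis, by charge the IAO charge.

B: Where do C8-O9 and C5-C1 stand on the climb?

A: 24% of the way along the stretch of the path in which the bonds change, the electronic energy at B3LYP-D3(BJ)/def2-SVP in the gas phase lies 22.4 kcal/mol above the minimum at the reactant end of the path; C5-C1 measures 1.57 Å (bond order 0.86), C8-O9 measures 1.90 Å (0.63).

B: Where does the transition state lie?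

A: The transition state lies at 53% of the stretch of the path in which the bonds change. On the position of that saddle point, the blind forecast that the transition state would be central holds: judged by how far the bond changes have come at the transition state, 56% on average (under 40% early, over 60% late), the transition state is central; the per cent of the stretch says where it lies on the way, which is another measure.

B: How high is it?

A: The calculation gives a 39.4 kcal/mol barrier in electronic energy above the minimum at the reactant end of the path at ωB97M-V/def2-TZVP//B3LYP-D3(BJ)/def2-SVP in the gas phase. On the path itself the climb comes out as a 32.4 kcal/mol barrier in electronic energy above the minimum at the reactant end of the path at B3LYP-D3(BJ)/def2-SVP in the gas phase. The blind forecast of 30.0 kcal/mol for the barrier in electronic energy above the minimum at the reactant end of the path at B3LYP-D3(BJ)/def2-SVP in the gas phase lies 2.4 kcal/mol under the calculated value.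

B: Do C8-O9 and C5-C1 change together or one after the other?

A: The blind forecast that C8-O9 would change before C5-C1 along the path holds: along the path C8-O9 changes before C5-C1. C8-O9 reaches half of its change at 39% of the stretch of the path in which the bonds change; C5-C1 reaches half of its change at 59% of that stretch.

B: And the shape of the path?

A: The blind forecast that the path would run in one stage holds: along the path the bonds change in one stage.

B: And C5-C1 and C8-O9 further on?

A: 96% of the way along the stretch of the path in which the bonds change, the electronic energy at B3LYP-D3(BJ)/def2-SVP in the gas phase lies 14.9 kcal/mol above the minimum at the reactant end of the path; C5-C1 measures 2.36 Å (bond order 0.09), C8-O9 measures 2.48 Å (0.03). At 96% of that stretch the path is not yet at its end: the energy there lies 22.9 kcal/mol above the minimum at the product end of the path. The step has a reaction energy of -8.0 kcal/mol in electronic energy between the minima at the two ends of the path at B3LYP-D3(BJ)/def2-SVP in the gas phase.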